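A: The forecaster saw the structures, which bonds change, the level, the medium and what was asked. It saw no number of the calculation. The step is `C[C:5](=[C:4](\N)O)/[C:1](N)=[CH:8]\C>>C[C:5]1=[C:1](N)[CH:8](C)[C:4]1(N)O`.

B: What does the drawing say?

A: C8, C1, C5 and C4 make a chain with two double bonds, C1-C8 and C4-C5, joined by C1-C5. C4 bears an amino group and a hydroxyl group, C1 an amino group, and C5 and C8 a methyl group each. C4-C8 forms, and a ring of four carbons closes. C4-C5 drops to a single bond, C1-C8 drops to a single bond, and C1-C5 rises to a double bond.

B: What did the forecaster make of that?

A: The forecaster reasoned that this would be a four-electron electrocyclic ring closure. It thought the barrier would come from twisting the diene, conrotating the termini and closing the small ring.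

B: And the substituents?

A: The forecaster argued that the donor groups would stabilise the open form through conjugation, and that this conjugation would be lost at C4 in the ring. It expected those groups to soften the pi bonds and ease the twisting a little. It expected a barrier a bit under that of a bare diene closing to cyclobutene.

B: And the geometry?

A: It expected the termini to be still well separated at the saddle point. The forecaster reasoned that an uphill closure should push the saddle point toward the product side, with the double bond at C1-C5 largely developed. The forecaster concluded that the transition state would be late.

B: Now the calculation. Does the path show an intermediate?

A: The path runs in one stage.

B: How high is the climb?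

A: Energies are given in electronic energy at M06-2X/def2-TZVP//B3LYP-D3(BJ)/def2-SVP in the gas phase, unless something else is named, and a barrier is counted from the minimum at the reactant end of the path. The climb comes out as a barrier of 44.0 kcal/mol in electronic energy above the minimum at the reactant end of the path at M06-2X/def2-TZVP//B3LYP-D3(BJ)/def2-SVP in the gas phase. The blind forecast of 37.0 kcal/mol for the barrier in electronic energy above the minimum at the reactant end of the path at M06-2X/def2-TZVP//B3LYP-D3(BJ)/def2-SVP in the gas phase lies 7.0 kcal/mol under the calculated value.

B: And the energy between the two ends?

A: The calculation adds a reaction energy in electronic energy between the minima at the two ends of the path at M06-2X/def2-TZVP//B3LYP-D3(BJ)/def2-SVP in the gas phase that comes to 10.7 kcal/mol.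

B: How far apart are C4 and C8 at the top of the path?

A: The optimised structure has C4-C8 measuring 2.27 Å at the transition state. On that distance, the forecast of 2.12 Å for C4-C8 is 0.15 Å shorter than the calculated value and counts as a hit.

B: And in the finished ring?

A: There the computed geometry has C4-C8 measuring 1.61 Å at the product end of the path.

B: What do the atoms and bonds look like at the top of the path?

A: The bond orders are of Wiberg's kind, in the IAO basis and the charges are IAO charges, at B3LYP-D3(BJ)/def2-SVP. On the two ends of the new bond the calculation places 0.33 e on C4 at the reactant end of the path and 0.36 e on C4 at the transition state, then -0.28 e on C8 at the reactant end of the path and -0.30 e on C8 at the transition state.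

B: How far have the four bonds come?

A: The computed values include C4-C8 with a bond order of 0.40, alongside C4-C5 with a bond order of 1.16. The remaining two stand as C1-C5 with a bond order of 1.45 and C1-C8 with a bond order of 1.24. C4-C8 stands at 42% of its change in bond order. As to where the saddle point sits, the blind forecast that the transition state would be late does not hold: the saddle point is central.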